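`CC(=O)N(C)c1ccc[c:8]([C:5](=O)[N:3]=[N+:2]=[N-:9])c1`

Which bonds change at the labelled atoms of this acyl azide, and what barrier does the calculation give for the step? The reacting atoms carry a benzene ring at C8, a carbonyl group at C5 and an azide chain at N3, as drawn in `CC(=O)N(C)c1ccc[c:8]([C:5](=O)[N:3]=[N+:2]=[N-:9])c1>>CC(=O)N(C)c1ccc[c:8]([N:3]=[C:5]=O)c1.[N:2]#[N:9]`. The step drawn here, read from left to right, is a Curtius rearrangement.

The left side holds one molecule, `CC(=O)N(C)c1ccc[c:8]([C:5](=O)[N:3]=[N+:2]=[N-:9])c1`. C8 is a carbon of the six-membered ring, and its two ring neighbours are unsubstituted ring carbons. C8 bears C5, and C5 bears a doubly bonded oxygen and N3. The chain from N3 is linear as written: N3 is joined to N2 by a double bond, and N2 is joined to N9 by a double bond. N2 carries the formal positive charge and N9 the formal negative charge. One ring carbon separates C8 from the ring carbon that carries the second substituent, a nitrogen bearing a methyl group and an acetyl group. None of the bonds of that substituent changes in the step.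

Two bonds break, C8-C5 and N3-N2, and one bond forms, C8-N3. In the same step, C5-N3 rises to a double bond and N2-N9 rises to a triple bond. The right side holds two molecules. In the isocyanate `CC(=O)N(C)c1ccc[c:8]([N:3]=[C:5]=O)c1`, the ring carbon C8 now bears N3, and C5 stands between N3 and the oxygen with a double bond to each. N2 and N9 leave as dinitrogen, `N#N`, and the formal charges are gone.

The geometries come from B3LYP-D3(BJ)/def2-SVP; the barriers, electronic energies in the gas phase, count from the reactant at its lowest located minimum.

The barrier of this step: 36.0 kcal/mol at M06-2X/def2-TZVP; 31.7 kcal/mol at ωB97M-V/def2-TZVP; the move, -4.3 kcal/mol.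

The class's own record, 203 steps computed alike: a median move of -3.8 kcal/mol, eight of ten from -4.3 kcal/mol to -3.4 kcal/mol: this step lies at the lower edge of that span.

The barrier at M06-2X/def2-TZVP with the class's median added came within 0.5 kcal/mol of the barrier at ωB97M-V/def2-TZVP in eight of ten or more of these steps: allow for as much on a next step of the class.

For this step too the sum came within the allowance: 32.2 kcal/mol, 0.5 kcal/mol from its barrier at ωB97M-V/def2-TZVP.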